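`C[C@H:3](c1ccc(cc1)OC(F)(F)F)[C:1](=O)[N:6]1[CH2:4][CH2:2][CH:9]([O:5]c2ccc(cc2C(N)=O)-c2ncn(c2)C)[CH2:7][CH2:8]1`

Look first at the piperidine ring, the loop C4-C2-C9-C7-C8-N6, the part that moves in this molecule: `C[C@H:3](c1ccc(cc1)OC(F)(F)F)[C:1](=O)[N:6]1[CH2:4][CH2:2][CH:9]([O:5]c2ccc(cc2C(N)=O)-c2ncn(c2)C)[CH2:7][CH2:8]1`. What happens here is a piperidine ring moving out of its chair. The ring has a clear layout: C9 and N6 face each other across it, C2 and C7 flank C9, and C4 and C8 flank N6. Those flanking carbons are plain methylene groups and carry nothing else.

Everything of interest hangs from the C9 and N6 ends. C9 bears O5, which leads to a benzene ring with a primary carboxamide beside the oxygen and a methylimidazole across from it. N6 bears the carbonyl carbon C1, making an amide. Next to C1 sits the stereocentre C3, which holds a methyl group and a phenyl ring with a trifluoromethoxy group. Behind the geometries and energies stands OrbMol v2, a neural network potential.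

The drawing leaves several things open, and these are the ones I asked. Which way does O5 point from C9 at the start? What shape does the ring have at each end of the step? Does N6 stay flat as the ring folds, and does the amide about C1-N6 stay flat at the saddle? What does the climb cost, where does the step end, and what is the way back from there? Does this step reach the other chair?

O5 on C9 is equatorial in the starting chair. From the chair the ring goes over to a twist-boat. At the transition state the total of the bond angles around N6 comes to 359°; it is about 360° in the chair and about 360° in the twist-boat. The departure from flat about C1-N6 measures about 10° in the transition structure.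

Counting starts at the first minimum, in gas-phase electronic energy, unless noted. The ring makes a climb of 12.3 kcal/mol in electronic energy to the saddle point, and the same step carries a barrier of 11.9 kcal/mol in free energy at 298 K, low modes treated after Grimme. The path began from one initial conformer. The step ends 4.8 kcal/mol above its start in electronic energy. In free energy at 298 K, the end minus the start is 3.8 kcal/mol. The potential imitates ωB97M-V/def2-TZVPD. The twist-boat faces 7.5 kcal/mol in electronic energy for the reverse step. This is the first leg of a ring inversion; the way on to the other chair was not computed.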